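The bonds that have to be made and broken are read from the labelled atoms of the reaction as drawn: `[N-:6]=[N+:7]=[O:1].COC(=O)[C:2](NC(C)=O)=[CH2:3]>>COC(=O)[C@:2]1(NC(C)=O)[O:1][N:7]=[N:6][CH2:3]1`. The step drawn here, read from left to right, is a 1,3-dipolar cycloaddition of nitrous oxide to an alkene. On the left stand two molecules. Nitrous oxide, `[N-:6]=[N+:7]=[O:1]`, is an open chain of three atoms, N6, N7 and O1, joined by two double bonds, with a formal negative charge on the terminal N6 and a formal positive charge on the central N7. The alkene, `COC(=O)[C:2](NC(C)=O)=[CH2:3]`, has its double bond between C2 and C3. C3 is a terminal methylene carbon with two hydrogens, while C2 carries two substituents, a methyl ester group and an acetylamino group attached through its nitrogen. On the right stands one molecule, `COC(=O)[C@:2]1(NC(C)=O)[O:1][N:7]=[N:6][CH2:3]1`, with a five-membered ring of one oxygen, two nitrogens and two carbons. Two bonds are new: O1-C2 forms between the oxygen end of the chain and the substituted alkene carbon, and N6-C3 forms between the nitrogen end and the methylene carbon. C2-C3 drops to a single bond, and O1-N7 drops to a single bond. Neither formal charge remains on the right. C2 now bears four different groups and is a stereocentre, drawn as one enantiomer; N7 takes on no new partner. A single level serves throughout, B3LYP-D3(BJ)/def2-SVP in the gas phase, for geometries and harmonic frequencies too; each reaction energy is the difference between the separate, relaxed molecules of the two sides: what the product side has, less what the reactant side has; in this class two molecules become one. This step's reaction energy: -2.1 kcal/mol in electronic energy, 0.1 kcal/mol with zero-point energy; the correction is +2.2 kcal/mol. Joining two molecules into one turns part of their free motion into vibrations; each vibration holds zero-point energy even at absolute zero, and the product side carries more of that energy. Class aside, over 22,029 computed steps in which two molecules become one, none larger than 28 non-hydrogen atoms, the middle one of the corrections is +4.5 kcal/mol; four in five stay between +3.4 kcal/mol and +5.6 kcal/mol; so a step of no known class is estimated by its electronic reaction energy plus 4.5 kcal/mol, with 1.1 kcal/mol as the margin. That count is mostly of cycloadditions, though, and a whole class of any kind can lie outside its margin. Counting this class alone, 152 steps give a median correction of +3.0 kcal/mol, four in five between +2.5 kcal/mol and +3.4 kcal/mol; this step's own correction lies under that range. For a further step of the class: add 3.0 kcal/mol to its electronic reaction energy to obtain the one with zero-point energy; margin 0.5 kcal/mol, as far as that range reaches from the median; a margin here is on the correction alone, not on the reaction energy's own accuracy. For this step the count of molecules alone leads to 2.4 kcal/mol, the calculation to 0.1 kcal/mol: a gap of 2.3 kcal/mol, outside the count's margin of 1.1 kcal/mol. With the class's median instead, -2.1 kcal/mol plus 3.0 kcal/mol makes 0.9 kcal/mol, 0.8 kcal/mol away from the computed 0.1 kcal/mol, outside the class's margin of 0.5 kcal/mol; on this step the class's rule is the closer of the two. On the same geometries the more reliable ωB97M-V/def2-TZVP gives this step an electronic reaction energy of -8.6 kcal/mol. With zero-point energy that makes -6.4 kcal/mol, which is downhill, not uphill.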